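How high is the barrier to turning the amide link of this molecule? The structure is `COc1cc(OC)c2c(=O)[cH:7][c:4]([C:5](=[O:6])[NH:8][c:3]3c(S(C)(=O)=O)ccc[cH:2]3)[nH]c2c1`. A quinolone core, with methoxy groups on its benzene ring, carries the amide carbon C5 at C4. C4 stands in the six-membered ring that also holds a nitrogen bearing hydrogen, and it is bonded to that ring nitrogen and to C7, which is in turn bonded to the ketone carbon of the core. C5 holds O6 and N8, and N8 holds H8 and a benzene ring through C3. That ring bears a methylsulfonyl group on the carbon adjacent to C3, on the side away from C2. The motion is a turn around the carbon-nitrogen bond in an N-aryl amide. The moving bond C5-N8 thus has the quinolone on one flank and the substituted benzene ring on the other. OrbMol v2 (a neural network potential) gave both energies and geometries. The drawing leaves several matters open. Which atom faces O6 at each end of the path? Does N8 stay in one plane on the way, and what happens to C5-N8 at the top? Do the quinolone and the benzene ring stay still? How far does the end lie above the start?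

The geometry at the three points comes first. In the first minimum C3 stands on the side of O6, and in the second minimum H8 does. At the transition state C3 and H8 straddle the carbonyl plane and lean toward O6. The dihedral angle O6-C5-N8-H8 reads 71° at the saddle point, against about 175° in the first minimum and about 15° in the second minimum. The torsion angle O6-C5-N8-C3 runs from about -5° through -65° in the transition state to about -160°. At the saddle point C5-N8 stands at 1.43 Å; it is 1.36 Å in the first minimum and 1.36 Å in the second minimum. In the first minimum the total of the bond angles around N8 is 360°, at the saddle point about 345°, in the second minimum 359°. C5-O6 is 1.20 Å in the transition state, against 1.22 Å in the first minimum and 1.22 Å in the second minimum. The group joined through C4-C5 turns as well, and the group joined through N8-C3 turns as well. The departure from flat about C4-C5 moves from about 10° in the first minimum to about 5° at the saddle and to about 30° in the second minimum. The departure from flat about N8-C3 goes from about 25° through about 20° at the transition state to about 40°. Numbers mean gas-phase electronic energy, counted from the starting minimum. The turn takes a climb of 14.7 kcal/mol to the saddle point. One initial conformer underlies the barrier. The end lies 4.8 kcal/mol above the start. The potential imitates ωB97M-V with def2-TZVPD. The profile ends with 9.9 kcal/mol for the reverse step. Only one of the two paths over the top was computed.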